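On seeing `O=C(/[CH:6]=[CH:5]/c1ccc(OC)cc1)c1c(oc(c1)C)C.[CH:8]1=[CH:3]C[CH:1]=[CH:7]1.FC(F)(c1cc(cc(C(F)(F)F)c1)NC(Nc1cc(cc(C(F)(F)F)c1)C(F)(F)F)=S)F>>c1c(ccc([C@H:5]2[C@@H:6]([C@H:3]3C[C@@H:1]2[CH:7]=[CH:8]3)C(c2c(C)oc(C)c2)=O)c1)OC.FC(F)(F)c1cc(NC(=S)Nc2cc(C(F)(F)F)cc(C(F)(F)F)c2)cc(C(F)(F)F)c1`, the forecaster reasoned that the diaryl thiourea would stay unchanged and act only by binding the ketone oxygen.

The reaction is a Diels-Alder reaction of an unsaturated carbonyl compound with a thiourea beside it.

The forecaster was shown the structures, the bonds that change, the method and the questions, and no number. In the drawing, C5 carries the methoxyphenyl ring and C6 carries the ketone. C5-C1 and C6-C3 form, C5-C6, C1-C7 and C8-C3 each drop to a single bond, and C7-C8 becomes a double bond.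

The forecaster reasoned that binding at the ketone would pull electron density from the carbonyl and place the largest orbital coefficient on C5. The diene terminus C1 should therefore attack C5 most strongly, and C5-C1 should be the shorter of the two forming bonds at the transition state. The forecaster thought that the methoxyphenyl group on C5 would work against this by donating into the enone. It reasoned that polarization by the ketone would outweigh that donation. Developing negative charge on C6 should find support in the activated carbonyl, and C6-C3 was expected to be clearly longer than C5-C1.

On the barrier, the forecaster argued that the substrate would be a deactivated acceptor. It reasoned that partial loss of conjugation with the aryl ring would raise the barrier. Hindered approach at C5 should raise it further. Binding of the thiourea should bring it down in part. The forecaster assumed that contact among the diene, the aromatic rings and the thiourea would give the barrier no relief.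

The source of both geometries and energies is OrbMol v2, a neural network potential. The potential stands in for ωB97M-V with def2-TZVPD. A small network taught on like steps at the potential's target DFT level corrected both geometries and energies.

The zero is the minimum at the start of the path, with gas-phase electronic energy; in that minimum the molecules lie together as a single complex.

The calculation assigns the step a -18.1 kcal/mol reaction energy, between the minima at either end, the products staying together as one complex. The climb to the transition state comes out as a barrier of 17.3 kcal/mol. The blind forecast of 17.0 kcal/mol for the barrier ended up 0.3 kcal/mol too low. Just one starting arrangement and conformer of the partners was followed.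

Now the bonds themselves. GFN2-xTB provided the bond orders, of Wiberg's kind. In the alkene part of the substrate, the computed structure has a bond order of 1.37 for C5-C6 at the transition state. In the diene part, the same structure shows a bond order of 1.41 for C1-C7, a bond order of 1.40 for C7-C8 and a bond order of 1.50 for C8-C3. The two forming bonds carry a bond order of 0.40 for C5-C1 and a bond order of 0.22 for C6-C3.

The product has C5-C1 at 1.57 Å at the path's product end and C6-C3 at 1.58 Å at the product end of the path. The computed saddle point has C5-C1 at 2.05 Å in the transition structure. The forecast of 2.10 Å for C5-C1 proved 0.05 Å too long. At the other new bond, this geometry shows C6-C3 at 2.36 Å in the transition state. The forecast of 2.65 Å for C6-C3 came out 0.29 Å too long. Not drawn is a hydrogen bond at all three points, from a hydrogen on nitrogen of the diaryl thiourea to a carbonyl oxygen. A hydrogen bond that is not drawn joins another hydrogen on nitrogen of the diaryl thiourea to a carbonyl oxygen at all three points. The carbonyl group on the alkene lies under the diene (endo), and the other approach is not told here.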